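At the reactant end of the path stands the species `CC(=O)[C-:8]([N+:9](CC(C)C)=[CH2:4])[C:1](C)=[O:2]`, and this account starts from what its drawing contains. C8 bears the formal negative charge and carries two acetyl groups, one of them the group of C1 and O2. N9 bears the formal positive charge, carries an isobutyl group, and is double-bonded to the methylene carbon C4. C8 and N9 are joined by a single bond. C1 is double-bonded to O2, so O2 and C4 stand at the two ends of a chain of five atoms: O2, C1, C8, N9 and C4.

The step as drawn is `CC(=O)[C-:8]([N+:9](CC(C)C)=[CH2:4])[C:1](C)=[O:2]>>CC(=O)[C:8]1=[C:1](C)[O:2][CH2:4][N:9]1CC(C)C`. The step drawn here, read from left to right, is a ring closure of an acyl azomethine ylide to a 4-oxazoline. The drawn product `CC(=O)[C:8]1=[C:1](C)[O:2][CH2:4][N:9]1CC(C)C` holds a five-membered ring with one oxygen and one nitrogen in it. C4-O2 is the new bond, the one bond that the drawing marks as forming. In the same step C8-C1 rises to a double bond, N9-C4 drops to a single bond, and C1-O2 drops to a single bond. The second acetyl group on C8 is drawn alike on both sides. The formal charges on C8 and N9 are absent from the drawing of the product.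

The drawings leave open how the path runs between these two structures, and each question is taken up where the path reaches it. For what comes next, by bond order is meant the Wiberg bond order in the IAO basis. Unless something else is named, an energy here is an electronic energy at B3LYP-D3(BJ)/def2-SVP in the gas phase, and a barrier is counted from the minimum at the reactant end of the path.

Where on the path does the transition state lie? The transition state lies at 43% of the stretch of the path in which the bonds change. Judged by how far the bond changes have come, the transition state is early. The transition state is s-cis: the non-reacting carbonyl group on C8 has its oxygen on the same side of its bond to C8 as the forming double bond C8-C1.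

How high does the transition state stand? The climb comes out as a barrier of 1.9 kcal/mol in electronic energy above the minimum at the reactant end of the path at B3LYP-D3(BJ)/def2-SVP in the gas phase. Beside it stands a barrier of 1.4 kcal/mol in electronic energy above the minimum at the reactant end of the path at ωB97M-V/def2-TZVP//B3LYP-D3(BJ)/def2-SVP in the gas phase. The path has a single stage.

Attention now goes to C4-O2, the bond between the methylene carbon and the oxygen of the acetyl group on C8. At 51% of the stretch of the path in which the bonds change the electronic energy at B3LYP-D3(BJ)/def2-SVP in the gas phase is 1.8 kcal/mol above the minimum at the reactant end of the path, with C4-O2 at 1.96 Å (bond order 0.43). Where is C4-O2 half changed? C4-O2 is half changed at 59% of the stretch of the path in which the bonds change.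

The same two atoms, C4 and O2, are the ones to look at next. At 98% of the stretch of the path in which the bonds change the electronic energy at B3LYP-D3(BJ)/def2-SVP in the gas phase is 7.8 kcal/mol below the minimum at the reactant end of the path, with C4-O2 at 1.51 Å (bond order 0.85). The point at 98% of that stretch is not the path's end: its energy stands 2.4 kcal/mol above the minimum at the product end of the path. Overall the step has a reaction energy of -10.2 kcal/mol in electronic energy between the minima at the two ends of the path at B3LYP-D3(BJ)/def2-SVP in the gas phase.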